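The forecaster had the two drawn structures, the list of bonds that change, and the question. It had no geometry, no energy and no charge from any calculation.

What do the structures say? The reactant `C=[C:8]([O:7]C)/[CH:2]=[CH:6]\C(C)C` carries a methoxy group on C8, and C8 is joined to C2, which is doubly bonded to C6. C6 bears the isopropyl group. In the product `C=[C:8]=[CH:2][CH:6](C(C)C)[O:7]C` the oxygen O7 stands on C6, and C8 is the middle carbon of an allene. C6-O7 forms, C8-O7 breaks, C2-C6 drops to a single bond and C8-C2 rises to a double bond. The reacting atoms C8, C2, C6 and O7 close a ring of four atoms at the transition state.

How high would the climb be? The forecaster reasoned that the oxygen would have to bond to both ends of the three-carbon unit at once. It thought the orbital phases at those ends would suit a migrating lone pair poorly, so the intrinsic barrier should be raised. The forecaster pictured a polarised transition state, with negative charge expected on the oxygen and a cation-like carbon frame. It expected the terminal methylene group and the isopropyl group to steady that frame. The forecaster judged that the lost conjugation of the enol ether would still weigh on the barrier.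

What would the geometry be? The forecaster expected both carbon-oxygen distances to be stretched and close to each other. It reasoned that the oxygen would still be tied to its original carbon, so the breaking bond should be the shorter of the two. The forecaster concluded that the transition state would be central.

Now the calculation, beginning with the shape of the path: the path runs in one stage.

Where does the oxygen stand at the top? In the reactant minimum the optimised structure has C8-O7 measuring 1.36 Å at the reactant end of the path. The saddle point shows C8-O7 measuring 1.95 Å at the transition state. On this bond, the forecast of 1.95 Å for C8-O7 is exactly the calculated value and counts as a hit.

The other contact of O7 is the one to C6. The same geometry has C6-O7 measuring 1.98 Å. The forecast of 2.05 Å for C6-O7 is 0.07 Å longer than the calculated value and counts as a hit. Once the bond is made, the structure shows C6-O7 measuring 1.41 Å at the product end of the path.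

How far have the bonds come? A word on terms: by bond order is meant the Wiberg bond order in the IAO basis, by charge the IAO charge, at B3LYP-D3(BJ)/def2-SVP. For the two carbon-oxygen bonds, C6-O7 has made 49% of its change in bond order at the transition state, and C8-O7 has made 61% of its change in bond order. In the carbon frame the analysis finds a bond order of 1.30 for C2-C6 and a bond order of 1.50 for C8-C2. Over the pair, on average the two forming and breaking bonds stand at 55% of their change in bond order. As to the place of the saddle point on the path, the blind forecast that the transition state would be central holds: the saddle point is central.

What do the charges do? O7 carries -0.32 e on O7 at the reactant end of the path and -0.46 e on O7 at the transition state. For C6 the values are -0.12 e on C6 at the reactant end of the path and 0.09 e on C6 at the transition state.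

What does the step cost? For what comes next, energies are given in electronic energy at ωB97M-V/def2-TZVP//B3LYP-D3(BJ)/def2-SVP in the gas phase, unless something else is named, and a barrier is counted from the minimum at the reactant end of the path. Between reactant and product the calculation gives a reaction energy in electronic energy between the minima at the two ends of the path at ωB97M-V/def2-TZVP//B3LYP-D3(BJ)/def2-SVP in the gas phase that comes to 19.0 kcal/mol. Two other functionals come before the reference one. The geometry level itself yields a 79.7 kcal/mol barrier in electronic energy above the minimum at the reactant end of the path at B3LYP-D3(BJ)/def2-SVP in the gas phase. A second functional returns an 84.6 kcal/mol barrier in electronic energy above the minimum at the reactant end of the path at M06-2X/def2-TZVP//B3LYP-D3(BJ)/def2-SVP in the gas phase. The reference functional arrives at an 80.3 kcal/mol barrier in electronic energy above the minimum at the reactant end of the path at ωB97M-V/def2-TZVP//B3LYP-D3(BJ)/def2-SVP in the gas phase. Against this number, the blind forecast of 42.0 kcal/mol for the barrier in electronic energy above the minimum at the reactant end of the path at ωB97M-V/def2-TZVP//B3LYP-D3(BJ)/def2-SVP in the gas phase lies 38.3 kcal/mol under the calculated value.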